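The forecaster could see the two reactants, `[H]/[N:8]=[CH:6]/[CH:7]=[CH2:1]` and `C[CH:2]=[CH2:4]`, the product `C[CH:2]1[CH2:4][NH:8][CH:6]2[CH2:1][CH:7]12`, and the list of bonds that change. It could see no energy, no distance and no bond order.

The drawn structures show this. Three new bonds appear between reactants and product. C2-C7 forms and C4-N8 forms, and these two join propene to the other reactant. C6-C1 forms within one reactant. C6 and C1 are both bonded to C7, so this bond closes a three-membered ring of carbon atoms. The atoms C2, C4, N8, C6 and C7 make up a five-membered ring in the product, and the two rings share C6 and C7. The methyl group stands on C2. C7-C1 drops to a single bond, C6-N8 drops to a single bond, and C2-C4 drops to a single bond. At the saddle point the reacting atoms form a ring of six atoms.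

The forecaster reasoned that forming all the new bonds at once, one of them closing a small carbon ring, would demand that the nitrogen-bearing reactant bend back on itself while propene approaches. It reasoned that neither reactant is strongly polarised, so that donor-acceptor stabilisation should be scarce. The barrier was therefore expected to be high, above that of an ordinary cycloaddition. The forecaster argued that the saddle point should already carry the bent shape of the fused rings, and it expected a late transition state for that reason. For C2-C7 the forecaster thought that a bond between carbons of separate molecules should be the least advanced of the three, and it expected a long distance there. For C6-C1 the forecaster held that the two atoms belong to one fragment and should already be close, so that this distance should be the shorter one.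

Geometry comes next. The calculation gives lengths of 1.97 Å for C2-C7 and 2.31 Å for C6-C1 and 1.91 Å for C4-N8 at the transition state. For the electronic picture, charges are IAO charges and bond orders are Wiberg bond orders in the IAO basis, at B3LYP-D3(BJ)/def2-SVP on the data set's geometries. The calculation gives C2-C7 with a bond order of 0.51 at the transition state, C4-N8 with a bond order of 0.50 and C6-C1 with a bond order of 0.22. On how far the ring-closing bond has come beside the two bonds to propene: at the transition state, C2-C7 is further along than C6-C1, and at the transition state, C4-N8 is further along than C6-C1. The forecaster's guess that C2-C7 would be the least advanced of the three does not hold. Over all three, the three forming bonds have made 41% of their change in bond order on average at the transition state. The three former double bonds appear in the calculation as C7-C1 with a bond order of 1.41, C6-N8 with a bond order of 1.69 and C2-C4 with a bond order of 1.31. The calculation also gives a synchronicity of 0.77 at the transition state.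

Now the question of height can be put. For the energies, the level is B3LYP-D3/TZVP in the gas phase and the energies are given in electronic energy, unless something else is named; a barrier is counted from the separate reactants, each as the data set optimised it on its own. The energies are the RGD1 data set's own, at B3LYP-D3/TZVP; the set assigned the saddle point to this reaction with a trained classifier and reports no path followed from it at a DFT level; bond orders and charges are ours, at B3LYP-D3(BJ)/def2-SVP on the data set's geometries. The calculation gives a 50.9 kcal/mol barrier in electronic energy at B3LYP-D3/TZVP in the gas phase (above the separate reactants, each as the data set optimised it on its own). Between the two sides it gives a reaction energy of -13.3 kcal/mol in electronic energy at B3LYP-D3/TZVP in the gas phase (between the molecules of the two sides, each as the data set optimised it on its own). For the back reaction it gives a 64.2 kcal/mol reverse barrier in electronic energy at B3LYP-D3/TZVP in the gas phase (above the product as the data set optimised it on its own).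

The verdicts are taken item by item. On the height: the blind forecast of 52.0 kcal/mol for the barrier in electronic energy at B3LYP-D3/TZVP in the gas phase (above the separate reactants, each as the data set optimised it on its own) came out 1.1 kcal/mol too high, which counts as a hit. On the look of the saddle point: the blind forecast that the transition state would be late does not hold: this is a central transition state. On the bond between the two molecules: the blind forecast of 2.15 Å for C2-C7 at the transition state came out 0.18 Å too long. On the bond that closes the small carbon ring: the forecast of 1.95 Å for C6-C1 came out 0.36 Å too short.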